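The difluoromethyl member is drawn as `O=[c:8]1[o:9][n:7][c:5]([CH2:1]CC(F)F)[o:4]1>>O=[C:8]=[O:9].FC(F)C[CH2:1][N:7]=[C:5]=[O:4]`, the acetyl member as `CC(=O)C[CH2:1][c:5]1[n:7][o:9][c:8](=O)[o:4]1>>CC(=O)C[CH2:1][N:7]=[C:5]=[O:4].O=[C:8]=[O:9]`. As drawn, from left to right, either reaction is a loss of carbon dioxide from a dioxazolone to an isocyanate (the Lossen type).

What stays the same in both reactions is the ring and what happens to it. Each reactant holds a five-membered ring of two carbon atoms, two oxygen atoms and one nitrogen atom, with a carbonyl oxygen outside the ring on one carbon and a side chain on the other. In the labelled ring, C5 carries the side chain through its methylene carbon C1 and is bonded to N7 and O4; C8 carries the carbonyl oxygen and is bonded to O4 and O9; O9 is bonded to N7. One bond forms and three break: C1-N7 forms; C1-C5, N7-O9 and C8-O4 break. C5-O4 rises to a double bond, and O9-C8 rises to a double bond. The one changed group ends the side chain: a difluoromethyl group in the difluoromethyl member, an acetyl group in the acetyl member. In each, the group is bonded to the methylene carbon next to C1, one atom removed from the atoms that gain or lose a bond. The products are carbon dioxide, holding C8 and O9, and an isocyanate with the chain C1, N7, C5, O4, which keeps the member's own group.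

Electronic energy and the gas phase hold for every barrier here; both levels are asked on one set of geometries, optimised at B3LYP-D3(BJ)/def2-SVP; both members' barriers are counted from the reactant at its lowest located minimum; no lower barrier is named where the two lie within 1.0 kcal/mol. The difluoromethyl member comes to a barrier of 39.1 kcal/mol at B3LYP-D3(BJ)/def2-SVP, the acetyl member to one of 39.7 kcal/mol: the two lie 0.6 kcal/mol apart, too close to call. For the difluoromethyl member the barrier at B3LYP-D3(BJ)/def2-TZVP is 34.6 kcal/mol, for the acetyl member it is 35.7 kcal/mol; the difluoromethyl member's is the lower by 1.1 kcal/mol. Going from B3LYP-D3(BJ)/def2-SVP to B3LYP-D3(BJ)/def2-TZVP, the barrier of the difluoromethyl member moves by -4.5 kcal/mol, that of the acetyl member by -4.0 kcal/mol; the acetyl member's barrier less the difluoromethyl member's makes a gap of +0.6 kcal/mol before the change and of +1.1 kcal/mol after, a move of 0.5 kcal/mol. Over 269 counted pairs, made of 190 reactions of this class, a gap moves by 0.1 kcal/mol in the median where a barrier moves by 4.1 kcal/mol (sizes alone), and by 0.3 kcal/mol or less in eight pairs of ten; 63 of the pairs have a gap that is called at B3LYP-D3(BJ)/def2-SVP: at B3LYP-D3(BJ)/def2-TZVP the order is kept in 49 of these, turned round in none and too close to call in 14; this pair is one of those counted. As for a further pair of this class, the gap at B3LYP-D3(BJ)/def2-TZVP is usually found within 0.3 kcal/mol of the gap at B3LYP-D3(BJ)/def2-SVP; a barrier by itself moves by 4.1 kcal/mol in the median, at least twice as far as a gap (0.1 kcal/mol); the 0.3 kcal/mol comes from the spread of the gaps' moves and holds nothing of the error of either level. Here the gap moves by 0.5 kcal/mol and so lies beyond the 0.3 kcal/mol that eight of ten keep; and an order that cannot be called at B3LYP-D3(BJ)/def2-SVP is called at B3LYP-D3(BJ)/def2-TZVP: the lower barrier is the difluoromethyl member's.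

How often such an estimate holds was counted on some computed cases of the class; for further cases it may hold less often.

B3LYP-D3(BJ)/def2-TZVP puts the barriers too low: on the same geometries ωB97M-V/def2-TZVP gives 41.6 kcal/mol for the difluoromethyl member and 43.0 kcal/mol for the acetyl member.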